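Question: in `Fc1ccccc1[C:7]#[N+:6][S-:4].CC[C:5]#[CH:3]>>CC[c:5]1[s:4][n:6][c:7](-c2ccccc2F)[cH:3]1`, which atoms react, which bonds change between them, and what margin belongs on the barrier of a further step of its class?

C7 of `Fc1ccccc1[C:7]#[N+:6][S-:4]` carries a phenyl ring with a fluorine in the ortho position, and N6 lies between C7 and S4. In `[CH:3]#[C:5]CC`, C5 carries an ethyl group and C3 carries a hydrogen. As drawn, from left to right, this step is a 1,3-dipolar cycloaddition of a nitrile sulfide to an alkyne.

The nitrile sulfide is an open chain of the three atoms C7, N6 and S4, with a formal positive charge on N6 and a formal negative charge on S4. Its partner is a terminal alkyne whose triple bond joins C3 and C5. Two bonds form: C7-C3 joins the aryl-bearing end of the chain to the hydrogen-bearing alkyne carbon, and S4-C5 joins the sulfur end to the ethyl-bearing alkyne carbon. The product `CC[c:5]1[cH:3][c:7](-c2ccccc2F)[n:6][s:4]1` is an isothiazole, a five-membered ring of S4, N6, C7, C3 and C5 that has no formal charges. C7-N6 and C3-C5, each drawn triple on the left, are ring bonds on the right.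

All barriers rest on electronic energies from B3LYP-D3(BJ)/def2-SVP; the geometries are those optimised in the gas phase, and a solvent model enters by single-point energies on them; barriers are heights above the separated molecules. From the gas phase to a conductor-like polarizable continuum model of toluene this step's barrier goes from 7.5 kcal/mol to 8.7 kcal/mol, a shift of +1.2 kcal/mol with the change of medium. Taking the 413 counted steps of the class together, the same change of medium shifts the barrier by +1.3 kcal/mol in the median, and by +1.0 kcal/mol to +2.0 kcal/mol in eight of ten; this step, itself counted, lies within that span. Turning to a further step of this class, the barrier in the conductor-like model of toluene is estimated as the one in the gas phase plus 1.3 kcal/mol, the margin being 0.7 kcal/mol, the farthest that the span runs from its median; such a margin leaves the continuum model's own error aside; the margin of this class is larger than half of its median shift (0.7 kcal/mol against 1.3 kcal/mol): in eight of ten counted steps the barrier shifts the same way, by +1.0 kcal/mol at one end and +2.0 kcal/mol at the other. For the step at hand, 7.5 kcal/mol plus 1.3 kcal/mol gives 8.8 kcal/mol; the barrier computed in the conductor-like model of toluene is 8.7 kcal/mol, so that 0.1 kcal/mol lies between the two, inside the margin; had nothing been added, 1.2 kcal/mol would lie between the two.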